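How high is the barrier of this step, when one saddle point can be quoted as several different numbers?

Let's start with the drawing: `Cc1ccc([C:8]2=[CH:6][CH:9]=[CH:7][C@@H:3]2[SiH3:4])cc1>>Cc1ccc([C:8]2=[CH:3][C@@H:7]([SiH3:4])[CH:9]=[CH:6]2)cc1`. The silyl group sits on C3, which also carries one hydrogen. C3 has two ring neighbours: C8, which bears a para-methylphenyl ring, and C7, which bears only a hydrogen. On going from left to right, Si4-C3 breaks and Si4-C7 forms. C3-C8 rises to a double bond, and C9-C6 rises to a double bond. C7-C9 drops to a single bond, and C6-C8 drops to a single bond.

As drawn, from left to right, this step is a [1,5]-sigmatropic shift of a silyl group around a cyclopentadiene ring.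

The forecaster reasoned that silicon could bridge C3 and C7 at once in a three-centre arrangement. It expected the ring to need no strong distortion. It thought the aryl ring on C8 would mildly stabilise the bridged transition state. The forecaster concluded that the barrier should sit slightly below that of an unsubstituted ring. The forecaster judged the aryl ring to be better conjugated in the reactant than in the product. It concluded that the product should lie above the reactant.

Before any number, we need the convention: barriers are counted from the reactant at its lowest located minimum; unless something else is named they are given in electronic energy, in the gas phase, at ωB97M-V/def2-TZVP//B3LYP-D3(BJ)/def2-SVP. On that count the step needs a 12.8 kcal/mol barrier in electronic energy above the reactant at its lowest located minimum at ωB97M-V/def2-TZVP//B3LYP-D3(BJ)/def2-SVP in the gas phase. The blind forecast of 14.5 kcal/mol for the barrier in electronic energy above the reactant at its lowest located minimum at ωB97M-V/def2-TZVP//B3LYP-D3(BJ)/def2-SVP in the gas phase came out 1.7 kcal/mol too high, which counts as a hit.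

Now go through the kinds of energy. Adding the zero-point term, the step shows a 12.3 kcal/mol barrier in electronic energy with zero-point energy above the reactant at its lowest located minimum at ωB97M-V/def2-TZVP//B3LYP-D3(BJ)/def2-SVP in the gas phase. Enthalpy comes next, as a 12.0 kcal/mol barrier in enthalpy above the reactant at its lowest located minimum at ωB97M-V/def2-TZVP//B3LYP-D3(BJ)/def2-SVP in the gas phase. Free energy then gives a 12.1 kcal/mol barrier in free energy (harmonic, 1 atm) above the reactant at its lowest located minimum at ωB97M-V/def2-TZVP//B3LYP-D3(BJ)/def2-SVP in the gas phase. Going from electronic energy to free energy (harmonic, 1 atm) at B3LYP-D3(BJ)/def2-SVP in the gas phase moves the barrier, counted from the reactant at its lowest located minimum, by 0.7 kcal/mol, which counts as about the same.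

The treatment of low modes after Grimme places each vibration's entropy between that of a harmonic oscillator and that of a free rotor, the softer the vibration the closer to the rotor, while zero-point energy and enthalpy stay harmonic. With that treatment the step shows a 12.4 kcal/mol barrier in free energy (low modes after Grimme, 1 atm) above the reactant at its lowest located minimum at ωB97M-V/def2-TZVP//B3LYP-D3(BJ)/def2-SVP in the gas phase. Changing the standard state gives a 12.1 kcal/mol barrier in free energy (harmonic, 1 M) above the reactant at its lowest located minimum at ωB97M-V/def2-TZVP//B3LYP-D3(BJ)/def2-SVP in the gas phase. With both changes the step has a 12.4 kcal/mol barrier in free energy (low modes after Grimme, 1 M) above the reactant at its lowest located minimum at ωB97M-V/def2-TZVP//B3LYP-D3(BJ)/def2-SVP in the gas phase.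

From where is the count made? Starting from the path itself gives a 12.8 kcal/mol barrier in electronic energy above the minimum at the reactant end of the path at ωB97M-V/def2-TZVP//B3LYP-D3(BJ)/def2-SVP in the gas phase.

Now, where does the step lead? The step ends with a 0.8 kcal/mol reaction energy in electronic energy between the minima at the two ends of the path at ωB97M-V/def2-TZVP//B3LYP-D3(BJ)/def2-SVP in the gas phase. Its two sides show a 0.8 kcal/mol reaction energy in electronic energy between the separate, relaxed molecules of the two sides at ωB97M-V/def2-TZVP//B3LYP-D3(BJ)/def2-SVP in the gas phase. The path also carries a 1.8 kcal/mol reaction energy in electronic energy between the minima at the two ends of the path at B3LYP-D3(BJ)/def2-SVP in the gas phase. The blind forecast of 1.0 kcal/mol for the reaction energy in electronic energy between the separate, relaxed molecules of the two sides at ωB97M-V/def2-TZVP//B3LYP-D3(BJ)/def2-SVP in the gas phase came out 0.2 kcal/mol too high, which counts as a hit.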